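`C[CH:2]([NH:9]C=O)[CH3:8]`

Read the drawing and you see what sits at the reacting atoms: C2 carries two methyl groups, one of them C8, along with one hydrogen, and its neighbour N9 carries H9 and a formyl group. The reaction as drawn is `C[CH:2]([NH:9]C=O)[CH3:8]>>[CH4:8].C/[CH:2]=[N:9]/C=O`. A class here gathers steps in which the same bonds change; in this step a carbon-hydrogen bond forms, a carbon-carbon bond breaks, a hydrogen-nitrogen bond breaks and a carbon-nitrogen single bond becomes a double bond; its fellow members are steps that start from one molecule, from two public data sets, recomputed here. In the steps of one class the same bonds change and the same ones share an atom; the members have at most 9 non-hydrogen atoms.

What is the starting molecule? It is a formamide with an isopropyl group on its nitrogen, and it is the one reactant. What stands on the right of the arrow? Two molecules, methane and an imine. Which atom bears H9 in the products? C8 does: N9-H9 breaks and C8-H9 forms. Which bond does C8 give up? C8-C2 breaks in the same step, and C8 with its three hydrogens and H9 is the methane. What is new in the imine? C2-N9 rises to a double bond; C2 now bears one methyl group and one hydrogen, and N9 bears the formyl group and no hydrogen. How many atoms does the ring at the saddle point hold? The reacting atoms form a ring of four atoms there: C2, N9, H9 and C8, in that order.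

Measured from the minimum at the reactant end of the path, the two barriers share one level, B3LYP-D3(BJ)/def2-SVP in the gas phase, which also gave geometries and harmonic frequencies; in this class one molecule passes through the saddle point. No vibration is ever at rest; what all of them keep at absolute zero is the zero-point energy, and its change enters the barrier. -5.0 kcal/mol: that is the correction of this step, whose barrier is 99.1 kcal/mol in electronic energy and 94.1 kcal/mol with zero-point energy. The class is counted over 163 steps: their median correction is -5.1 kcal/mol, and four in five of them fall between -6.6 kcal/mol and -3.5 kcal/mol; the step told here lies inside that range. An estimate for a further step of the class: its electronic barrier with 5.1 kcal/mol taken off, give or take 1.6 kcal/mol; at least four counted steps in five bear that out. On this step the rule predicts 94.0 kcal/mol, the calculation finds 94.1 kcal/mol, 0.1 kcal/mol away, inside the margin.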